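The first partner, `[NH2:2][CH2:4][OH:5]`, is a single methylene carbon, C4, that carries an amino group on one side and a hydroxyl group on the other. N2 is the amino nitrogen and bears H2; O5 is the hydroxyl oxygen. The second partner, `[H]/[N:1]=[N:7]/N=C`, is a chain of three nitrogens that ends in a methylene group. N1 is the terminal nitrogen with its own hydrogen, N7 is doubly bonded to it, and N7 is also joined to the nitrogen of the carbon-nitrogen double bond.

Which bonds must change? With labels the step is `[NH2:2][CH2:4][OH:5].[H]/[N:1]=[N:7]/N=C>>[NH:2]=[CH2:4].C=N[N:7]([NH2:1])[OH:5]`. The N2-H2 bond breaks and the C4-O5 bond breaks. The H2-N1 bond forms and the O5-N7 bond forms. C4-N2 rises to a double bond, and N7-N1 drops to a single bond. The products are `C=N` and `C=NN(N)O`. The reacting atoms make up a ring of six at the transition state.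

What would one expect from the structures alone? The forecaster reasoned that moving the amine hydrogen to N1 should be cheap. It reasoned that a protonated N1 would polarise the nitrogen-nitrogen double bond, so that N7 could then receive the oxygen. N2-H2 was therefore expected to change before O5-N7. The forecaster argued that the new nitrogen-oxygen bond should be weaker than the carbon-oxygen bond given up, and that the new double bond and the new bond to hydrogen would only partly make up for it. It concluded that the barrier should be high and that the transition state would be late. The forecaster pictured a hydrogen motion followed by a heavy-atom exchange, and it thought that the path would run in two stages.

Two conventions are needed for the path. On energies: unless something else is named, an energy here is an electronic energy at B3LYP-D3(BJ)/def2-SVP in the gas phase, and a barrier is counted from the complex of the two partners. On the bonds, by bond order is meant the Wiberg bond order in the IAO basis.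

Where do the four changing bonds stand at the reactant end of the stretch? In the calculation, at 3% of the stretch of the path in which the bonds change the electronic energy at B3LYP-D3(BJ)/def2-SVP in the gas phase is 14.1 kcal/mol above the complex of the two partners, with H2-N1 at 1.86 Å (bond order 0.08), O5-N7 at 2.47 Å (0.02), N2-H2 at 1.02 Å (0.84), C4-O5 at 1.52 Å (0.86).

How high is the top? The path passes over a barrier in electronic energy above the complex of the two partners at B3LYP-D3(BJ)/def2-SVP in the gas phase that comes to 55.9 kcal/mol. A second level on the same geometry gives a barrier in electronic energy above the complex of the two partners at ωB97M-V/def2-TZVP//B3LYP-D3(BJ)/def2-SVP in the gas phase that comes to 65.1 kcal/mol. On the height, the blind forecast of 39.0 kcal/mol for the barrier in electronic energy above the complex of the two partners at B3LYP-D3(BJ)/def2-SVP in the gas phase came out 16.9 kcal/mol too low.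

Where on the stretch does the top lie? By the computed bond changes, the transition state comes at 48% of the stretch of the path in which the bonds change. The blind forecast that the transition state would be late holds: judged by how far the bond changes have come, the transition state is late.

Do the two transfers go side by side? For the hydrogen, along the path N2-H2 and H2-N1 change together. For the oxygen, along the path O5-N7 lags behind C4-O5. As to the sequence, the blind forecast that N2-H2 would change before O5-N7 along the path holds: along the path N2-H2 changes before O5-N7.

Does that spread split the path? The forecast that the path would run in two stages does not hold: the path runs in one stage.

What remains is the product end, where the thing to look at is the contact between O5 and N7: at 100% of the stretch of the path in which the bonds change the electronic energy at B3LYP-D3(BJ)/def2-SVP in the gas phase is 41.5 kcal/mol above the complex of the two partners, with H2-N1 at 1.04 Å (bond order 0.82), O5-N7 at 1.63 Å (0.74), N2-H2 at 1.89 Å (0.08), C4-O5 at 2.50 Å (0.04).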